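The forecaster's first thought on seeing `c1cc(-[c:9]2[n:7][n:1][c:4]([n:11][n:5]2)C)ccc1C(=O)NCCSc1[n+](onc1-c1ccccc1)[O-].[CH2:3]=[CH:10]OC>>c1ccc(cc1)-c1no[n+]([O-])c1SCCNC(c1ccc([C@:9]23[CH2:3][C@@H:10]([C@:4](C)([N:1]=[N:7]2)[N:11]=[N:5]3)OC)cc1)=O` was that the ring of the substrate should react across C4 and C9 and that the methyl vinyl ether should add to those two carbons. The forecaster reasoned that the methoxy group would push electron density onto the terminal carbon C3. It reasoned that C3 would therefore be the nucleophilic end of the alkene and would attack first. The forecaster judged C9 to be a good acceptor because the aryl ring on it should be mildly withdrawing. It thought that the methyl group on C4 would make that carbon less electrophilic. C10 was expected to take on partial cationic character, and its bond to C4 should form later. The forecaster concluded that C9-C3 should be the shorter of the two new contacts at the saddle point, with C4-C10 clearly longer.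

For the barrier, the forecaster reasoned from a very low-lying acceptor orbital in the ring. It thought that the methyl group would raise the barrier slightly. The forecaster expected the aryl group to add some cost as C9 pyramidalised, while the methoxy group should lower the barrier. It assumed that the remote side chain would contribute little. The forecaster concluded that the acceptor orbital of the ring would keep the barrier down.

As drawn, the step is a cycloaddition of an alkene to a tetrazine, as far as the bicycle that still holds nitrogen.

Both geometries and energies were produced by a neural network potential, OrbMol v2. The potential was built to copy ωB97M-V in def2-TZVPD. A small network taught on similar steps at the potential's target DFT level corrected both geometries and energies.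

The measure is gas-phase electronic energy, from the separate molecules.

As drawn, the substrate carries the methyl group on C4 and the aryl group on C9, and the ether carries its methoxy group on C10. C9-C3 and C4-C10 are the two bonds that form between the drawn sides. For the step as a whole the computation returns a -16.8 kcal/mol reaction energy, between the isolated, relaxed molecules of the two sides. To reach the saddle point the reactants face a 15.5 kcal/mol barrier. The blind guess of 10.5 kcal/mol for the barrier lay 5.0 kcal/mol too low. The path was traced from one initial conformer.

GFN2-xTB yielded both the charges and the Wiberg bond orders. The substrate has taken up electron density at the transition state, and the methyl vinyl ether has given up electron density at the saddle point. The two new links carry a bond order of 0.41 for C9-C3 at the saddle point and a bond order of 0.26 for C4-C10. The alkene of the ether shows a bond order of 1.43 for C3-C10.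

In the drawn product C3-C10 becomes single, and N11-N5 and N7-N1 each rise to a double bond. Around C9 the ring at the transition state has a bond order of 1.17 for N5-C9 in the transition state and a bond order of 1.19 for C9-N7. Around C4 it has a bond order of 1.24 for C4-N11 and a bond order of 1.24 for C4-N1. The nitrogen pairs of the ring show a bond order of 1.57 for N11-N5 and a bond order of 1.54 for N7-N1.

The product holds the two new bonds, with C9-C3 of length 1.55 Å in the path's last minimum and a C4-C10 distance of 1.56 Å at the end of the path. The optimised saddle point shows C9-C3 of length 2.00 Å. The guess of 2.08 Å for C9-C3 was 0.08 Å too long. At the methoxy-bearing carbon C10, the same structure has C4-C10 of length 2.19 Å at the saddle point. The guess of 2.40 Å for C4-C10 was 0.21 Å too long.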